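One methyl group on the central nitrogen, hydrogens on every other reacting atom: that is all the substitution in `C[N+:6](=[NH:7])[NH-:2].[CH:8]#[CH:3]>>C[N:6]1[NH:7][CH:8]=[CH:3][NH:2]1`. As drawn, from left to right, this step is a 1,3-dipolar cycloaddition of an azimine to an alkyne.

The azimine `C[N+:6](=[NH:7])[NH-:2]` is a chain of three nitrogens. N6 stands in the middle, carries the methyl group and a formal positive charge, and is drawn with a double bond to N7 and a single bond to N2. N7 at one end bears one hydrogen and has no formal charge. N2 at the other end bears one hydrogen and a formal negative charge. The two ends of the chain differ on the page: N7 is the doubly bonded end, N2 the negatively charged end. The alkyne `[CH:8]#[CH:3]` has two carbons, C8 and C3, joined by a triple bond, and each bears one hydrogen. Neither carbon carries a substituent, and the two ends of this partner are alike as drawn.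

Two bonds form. N7-C8 joins one end of the chain to one carbon, and N2-C3 joins the other end to the other carbon. N7-N6 drops to a single bond, and C8-C3 drops to a double bond. N6-N2 is drawn as a single bond on both sides of the arrow.

What is new in `C[N:6]1[NH:7][CH:8]=[CH:3][NH:2]1` is a ring of five atoms, three nitrogens in a row and two carbons, closed by N7-C8 and N2-C3. The formal charges are gone; N6 keeps its methyl group, and every other ring atom bears one hydrogen.

Barriers from the separated molecules, in electronic energy, in the gas phase, on geometries optimised at B3LYP-D3(BJ)/def2-SVP. +4.0 kcal/mol: by so much this step's barrier moves from B3LYP-D3(BJ)/def2-SVP, 10.5 kcal/mol, to B3LYP-D3(BJ)/def2-TZVP, 14.5 kcal/mol. Of its class 255 steps are computed alike: for them that move has a median of +5.2 kcal/mol, and eight of ten lie between +3.7 kcal/mol and +6.3 kcal/mol: this step lies inside that span. A next step of this class computed alike: its barrier at B3LYP-D3(BJ)/def2-SVP plus the class's median, give or take 1.5 kcal/mol, is what to expect at B3LYP-D3(BJ)/def2-TZVP: it held in eight of ten or more of these steps. For this step too the sum came within the allowance: 15.7 kcal/mol, 1.2 kcal/mol from its barrier at B3LYP-D3(BJ)/def2-TZVP.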